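Start with the groups on the reacting atoms, and keep the drawing in front of you: `CC(=O)c1cccc([C:8]#[N+:7][S-:4])c1.Br[C:3]#[CH:9]>>CC(=O)c1cccc(-[c:8]2[n:7][s:4][cH:9][c:3]2Br)c1`. The step drawn here, read from left to right, is a 1,3-dipolar cycloaddition of a nitrile sulfide to an alkyne. What sits on C8? A benzene ring, and that ring carries an acetyl group meta to C8. C8 is triply bonded to N7, and N7 is bonded to S4, the end of the chain. N7 bears a formal plus charge and S4 a formal minus charge. And the other molecule? It is bromoacetylene: C3 bears the bromine, C9 bears a hydrogen, and a triple bond joins C3 to C9. Which new bonds do you have to draw? Two of them: C8-C3 forms and S4-C9 forms. What does that make of the molecules? The product has a five-membered ring of one sulfur, one nitrogen and three carbons, and you will find no formal charges anywhere in it. Go round that ring and you meet C8, N7, S4, C9 and C3 in turn. You can now see that the carbon with the benzene ring and the carbon with the bromine are neighbours, and that the carbon with the hydrogen is bonded to sulfur. What about the two triple bonds of the left side? C8-N7 and C3-C9 are each drawn as a bond of the new ring on the right side. The structures are the gas-phase ones throughout, and a solvent model is laid on them in single-point calculations; every barrier here is an electronic energy at B3LYP-D3(BJ)/def2-SVP; a barrier is counted from the separated molecules. This step's barrier stands at 6.9 kcal/mol in the gas phase and at 8.2 kcal/mol in a conductor-like polarizable continuum model of toluene; the shift with the change of medium is +1.3 kcal/mol. Looking at all 413 counted steps of this class, the median shift of the barrier is +1.3 kcal/mol; eight of ten lie between +1.0 kcal/mol and +2.0 kcal/mol; this step is one of the counted; it lies within that span. For a further step that belongs to this class, the barrier in the conductor-like model of toluene is estimated as the one in the gas phase plus 1.3 kcal/mol; the margin that goes with the estimate is 0.7 kcal/mol, the span's greatest distance from the median; the margin is on the shift alone, not on how true the continuum model is; at 0.7 kcal/mol the margin is over half of the median's 1.3 kcal/mol: the rule says which way the barrier shifts rather than how far. For the step at hand, 6.9 kcal/mol plus 1.3 kcal/mol gives 8.2 kcal/mol, the very value computed in the conductor-like model of toluene, to the tenth; had nothing been added, 1.3 kcal/mol would lie between the two.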